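Let us put the step on the board and read it slowly: `FC(F)(F)c1ccc([C:1]#[CH:9])cc1.C[S:2][OH:5]>>C[S@:2](/[CH:9]=[CH:1]/c1ccc(C(F)(F)F)cc1)=[O:5]`. On the left, C1 carries the aryl ring, with the trifluoromethyl group para to it on that ring, and C9 at the end of the alkyne carries only its own hydrogen. In the second molecule, S2 bears a methyl group and O5, and O5 bears H5. On the right, the aryl ring and the former H5 both stand on C1, while S2, with its methyl group, is bonded to C9 and doubly bonded to O5. Reading the two sides against each other, we find two bonds that form, C1-H5 and C9-S2, and one that breaks, O5-H5. C1-C9 is drawn triple on the left and double on the right.

As drawn, from left to right, this step is a syn addition of a sulfenic acid to an alkyne over five centres, giving the vinyl sulfoxide.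

Now the questions for the board. How high is the barrier of this step? From which point do we count it? And how does the number change when we keep the structures and change the method?

We fix our terms before any energy: the level here is ωB97M-V/def2-TZVP//B3LYP-D3(BJ)/def2-SVP in the gas phase and the kind of energy electronic energy, save where another is named; a barrier is measured from the separated molecules. On those terms the saddle point carries a barrier of 14.5 kcal/mol at ωB97M-V/def2-TZVP//B3LYP-D3(BJ)/def2-SVP in the gas phase, in electronic energy, above the separated molecules.

Now the starting point of that count. The two partners also form a complex, the minimum at the reactant end of the path, and that complex is a starting point of its own. Taken from it, the same saddle point carries a barrier of 20.5 kcal/mol at ωB97M-V/def2-TZVP//B3LYP-D3(BJ)/def2-SVP in the gas phase, in electronic energy, above the complex of the two partners. How far apart do the two zeros lie at the level of the geometries? Counted from the complex of the two partners the barrier in electronic energy at B3LYP-D3(BJ)/def2-SVP in the gas phase is 9.5 kcal/mol higher than counted from the separated molecules. One caution: in a basis of this size each partner borrows the other's basis functions once the two are close, which lowers the complex and the transition state by a few kcal/mol against the separated molecules (basis-set superposition).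

Next we hold the structures fixed and change only the method. On the geometries optimised at B3LYP-D3(BJ)/def2-SVP, the saddle point's and those of the minima on both sides, the barrier in electronic energy above the separated molecules in the gas phase comes to 9.1 kcal/mol at B3LYP-D3(BJ)/def2-SVP, 10.7 kcal/mol at B3LYP-D3(BJ)/def2-TZVP, 7.0 kcal/mol at PBE0-D3(BJ)/def2-TZVP and 14.5 kcal/mol at ωB97M-V/def2-TZVP. Two of these numbers we now set directly against the level of the geometries. With B3LYP-D3(BJ)/def2-SVP as the reference, B3LYP-D3(BJ)/def2-TZVP//B3LYP-D3(BJ)/def2-SVP gives a barrier, counted from the separated molecules, that is 1.6 kcal/mol higher, in electronic energy in the gas phase. For the remaining one, with B3LYP-D3(BJ)/def2-SVP as the reference, PBE0-D3(BJ)/def2-TZVP//B3LYP-D3(BJ)/def2-SVP gives a barrier, counted from the separated molecules, that is 2.1 kcal/mol lower, in electronic energy in the gas phase.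

Where does the step lead? The path shows a -16.9 kcal/mol reaction energy at B3LYP-D3(BJ)/def2-SVP in the gas phase, in electronic energy, between the minima at the two ends of the path. The calculation gives a -25.2 kcal/mol reaction energy at ωB97M-V/def2-TZVP//B3LYP-D3(BJ)/def2-SVP in the gas phase, in electronic energy, between the minima at the two ends of the path.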